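`COc1ccc([C:7]2=[CH:8][C@H:2]3O[C@@H:5]2[CH:1]=[CH:3]3)cc1`

Two bonds have to break, C2-C8 and C5-C7, and no bond forms between atoms that are unconnected on the left of the step `COc1ccc([C:7]2=[CH:8][C@H:2]3O[C@@H:5]2[CH:1]=[CH:3]3)cc1>>COc1ccc([C:7]#[CH:8])cc1.o1[cH:2][cH:3][cH:1][cH:5]1`. The step drawn here, read from left to right, is a retro-Diels-Alder loss of an alkyne from a 7-oxanorbornadiene to a furan. The reactant `COc1ccc([C:7]2=[CH:8][C@@H:2]3[CH:3]=[CH:1][C@H:5]2O3)cc1` is a bridged bicycle with C2 and C5 as its bridgehead carbons. Each bridgehead bears one hydrogen, and a single oxygen atom spans the two. One carbon bridge between them consists of C8 and C7, with C8 bonded to C2 and C7 bonded to C5; the other consists of C3 and C1, with C3 bonded to C2 and C1 bonded to C5. Both of these bridges are drawn with a double bond, C7-C8 in the first and C3-C1 in the second. C7 carries a phenyl ring with a methoxy group in the para position, whereas C8, C3 and C1 each carry one hydrogen. The alkyne `[CH:8]#[C:7]c1ccc(OC)cc1` is the fragment that leaves, and in it C7-C8 is a triple bond, with the hydrogen of C8 at the open end of the chain. The furan `[cH:1]1[cH:3][cH:2]o[cH:5]1` is a five-membered ring of four carbons and one oxygen. In this ring, C2 and C5 are the carbons bonded to oxygen, C2-C3 and C1-C5 each rise to a double bond, and C3-C1 drops to a single bond. Reaction energies are differences between the separate, relaxed molecules of the two sides; the comparison is of electronic energies in the gas phase; both levels are run on one set of geometries, from B3LYP-D3(BJ)/def2-SVP. This step's reaction energy reads 11.8 kcal/mol at B3LYP-D3(BJ)/def2-SVP and 7.1 kcal/mol at B3LYP-D3(BJ)/def2-TZVP, a shift of -4.7 kcal/mol. Within the class, over 242 counted steps, the median shift is -4.5 kcal/mol and eight of ten fall between -6.1 kcal/mol and -3.8 kcal/mol; this step, one of those counted, lies inside that span. On a further step of the class, take 4.5 kcal/mol off the value at B3LYP-D3(BJ)/def2-SVP, and the result estimates that step's reaction energy at B3LYP-D3(BJ)/def2-TZVP, with a margin of 1.6 kcal/mol, as far as that span reaches from the median; the margin is on the shift between the two levels alone, not on how accurate either level is. For this step the rule yields 11.8 kcal/mol less 4.5 kcal/mol, that is 7.3 kcal/mol; at B3LYP-D3(BJ)/def2-TZVP the calculation gives 7.1 kcal/mol; the difference, 0.2 kcal/mol, is inside the margin.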